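`N#C[C:3](=[O:6])[CH2:7][OH:4]`

In the reactant a cyano group and a carbonyl oxygen sit on C3, and a hydroxyl group sits on the neighbouring carbon C7, as the step `N#C[C:3](=[O:6])[CH2:7][OH:4]>>N#C[C@H:3]([OH:6])[CH:7]=[O:4]` draws them. In this step a carbon-hydrogen bond forms, a hydrogen-oxygen bond forms, a carbon-hydrogen bond breaks, a hydrogen-oxygen bond breaks, a carbon-oxygen single bond becomes a double bond and a carbon-oxygen double bond becomes a single bond; the steps of its class, steps that start from one molecule, taken from two public data sets and computed anew, all share this pattern of bonds between the same elements. For the class it counts which bonds change and which of them share an atom, nothing else in the molecule; no member has more than 10 non-hydrogen atoms.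

The reactant is a ketone: its carbonyl carbon C3 is joined to the cyano carbon and to C7, and it has no stereocentre. C7 bears H7, another hydrogen and the hydroxyl oxygen O4, which carries H4. Each of the two named hydrogens crosses to the carbonyl group. H7 passes from carbon to carbon: C7-H7 breaks and C3-H7 forms. H4 passes from oxygen to oxygen: O4-H4 breaks and O6-H4 forms. In the same step C3-O6 drops to a single bond and O4-C7 rises to a double bond. At the saddle point the reacting atoms form a ring of six atoms: C3, H7, C7, O4, H4 and O6. The product, an isomer of the reactant, is an aldehyde whose new carbonyl group stands at C7, with O4 as its oxygen. C3 is a new stereocentre, bearing the former H7 and the hydroxyl group of O6 beside the cyano group and C7.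

The geometries come from B3LYP-D3(BJ)/def2-SVP; the barriers, electronic energies in the gas phase, count from the minimum at the reactant end of the path. -0.9 kcal/mol: by so much this step's barrier moves from M06-2X/def2-TZVP, 48.7 kcal/mol, to ωB97M-V/def2-TZVP, 47.8 kcal/mol. Among the 80 steps of its class computed alike the median move is -0.9 kcal/mol; between -1.5 kcal/mol and -0.3 kcal/mol lie eight of ten: this step lies inside that span. For a next step computed alike expect the barrier at ωB97M-V/def2-TZVP within 0.6 kcal/mol of its barrier at M06-2X/def2-TZVP plus the class's median: of the steps counted, eight of ten or more bear that out. With nothing added this step's barriers at M06-2X/def2-TZVP and at ωB97M-V/def2-TZVP lie 0.9 kcal/mol apart; adding the median gives 47.8 kcal/mol and leaves 0.0 kcal/mol: within the allowance. This step belongs to the 80 steps counted.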